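Notes for later on one step, straight from the drawing: `CC(=O)[CH:1]=[N+:3]=[N-:5].COC[C:9]#[C:2]C>>COC[C:9]1=[C:2](C)[N:5]=[N:3][C@@H:1]1C(C)=O`.

On first sight of the structures the forecaster reasoned that the acetyl group on C1 would draw electron density out of the diazo unit and lower its frontier orbitals.

The step drawn here, read from left to right, is a 1,3-dipolar cycloaddition of a diazo compound to an alkyne.

Partner A is `CC(=O)[CH:1]=[N+:3]=[N-:5]`, which bears C1, N3 and N5, and partner B is `C[C:2]#[C:9]COC`, which bears C2 and C9.

From the drawing alone: C1 carries the acetyl group and one hydrogen, N3 is the middle nitrogen, and N5 is the terminal one. In partner B the triple bond runs between C9, which bears the methoxymethyl group, and C2, which bears the methyl group. Two bonds form, C1-C9 and N5-C2, and a ring of five atoms closes through C1, N3, N5, C2 and C9. C1-N3 drops to a single bond. In the product the ring holds a double bond between C9 and C2 and another between N3 and N5, and C1 carries the acetyl group and its hydrogen as a stereocentre.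

The forecaster judged that the methyl and methoxymethyl groups would make the alkyne neither strongly donating nor strongly accepting. It reasoned that the step would not be strongly polarized in either direction. The forecaster expected the loss of conjugation in the diazo unit to add to the barrier. It guessed a value for that barrier from a dipole stabilized by conjugation meeting an unactivated triple bond.

On the bonds, the forecaster argued that the carbon terminus of the dipole would have the larger frontier coefficient. It reasoned that the acetyl group would weaken the terminal nitrogen N5 as a nucleophile. The forecaster concluded that C1-C9 should be the shorter forming bond at the transition state, and that N5-C2 should stay the longer one. It pictured the alkyne as only beginning to bend at that point. The forecaster concluded that the transition state would be central, close to neither reactant nor product.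

Now the calculation, starting at the saddle point. The saddle point has a single imaginary frequency of 440i cm-1, and the path has a single stage. The reacting atoms there form a ring of five atoms, with the carbonyl group on C1 s-trans.

Of the two forming bonds, the computed geometry has C1-C9 measuring 2.27 Å at the transition state; the forecast of 2.25 Å for C1-C9 came out 0.02 Å too short, which counts as a hit. The other forming bond comes in with N5-C2 measuring 2.22 Å. The forecast of 2.55 Å for N5-C2 came out 0.33 Å too long. Closing the ring leaves C1-C9 measuring 1.50 Å at the product end of the path and N5-C2 measuring 1.43 Å.

For the next question, by bond order is meant the Wiberg bond order in the IAO basis, by charge the IAO charge, at B3LYP-D3(BJ)/def2-SVP. How far have the bonds come? The computed structure carries C1-C9 with a bond order of 0.29 at the transition state and N5-C2 with a bond order of 0.29. The bonds already present in the partners stand at C1-N3 with a bond order of 1.26, C9-C2 with a bond order of 2.45 and N3-N5 with a bond order of 2.27. In terms of progress, C1-C9 stands at 29% of its change in bond order, and N5-C2 stands at 26% of its change in bond order. On average the two forming bonds stand at 28% of their change in bond order. The blind forecast that the transition state would be central does not hold: the transition state is early. At the transition state, C1-C9 and N5-C2 are about equally far along, with a synchronicity of 0.96 at the transition state. Of the stretching of the two forming bonds in the imaginary mode, C1-C9 makes up 54%.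

On to the frontier orbitals. Across the two partners, the gap from the HOMO of partner B to the LUMO of partner A at B3LYP-D3(BJ)/def2-SVP, 4.8 eV, is smaller than the gap from the HOMO of partner A to the LUMO of partner B at B3LYP-D3(BJ)/def2-SVP, 7.7 eV.

For the energies, the setting, unless another is named: electronic energy, ωB97M-V/def2-TZVP//B3LYP-D3(BJ)/def2-SVP, the gas phase, with a barrier measured from the separated molecules. The step as a whole comes with a -50.1 kcal/mol reaction energy in electronic energy between the separate, relaxed molecules of the two sides at ωB97M-V/def2-TZVP//B3LYP-D3(BJ)/def2-SVP in the gas phase. Splitting the climb by partner, the electronic distortion energy of partner B at B3LYP-D3(BJ)/def2-SVP in the gas phase, 11.6 kcal/mol, is smaller than that of partner A, 21.4 kcal/mol. The 21.4 kcal/mol of electronic energy to distort partner A, the 11.6 kcal/mol of electronic energy to distort partner B and the electronic interaction energy of -18.3 kcal/mol between them add up to the barrier of 14.7 kcal/mol in electronic energy above the separated molecules at B3LYP-D3(BJ)/def2-SVP in the gas phase. The calculation's main figure for the step is a barrier that comes to 18.8 kcal/mol in electronic energy above the separated molecules at ωB97M-V/def2-TZVP//B3LYP-D3(BJ)/def2-SVP in the gas phase. The blind forecast of 22.0 kcal/mol for the barrier in electronic energy above the separated molecules at ωB97M-V/def2-TZVP//B3LYP-D3(BJ)/def2-SVP in the gas phase came out 3.2 kcal/mol too high.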